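I start with what hangs on the atoms that have to react. The drawn reaction is `[CH:5]#[N+:6][NH-:2].CC(C)C[C:8]#[CH:3]>>CC(C)C[c:8]1[nH:2][n:6][cH:5][cH:3]1`. On the left stands a chain of three heavy atoms. C5 at one end carries a single hydrogen and a triple bond to N6. N6 sits in the middle with the formal plus charge and no hydrogen. N2 at the other end carries one hydrogen and the formal minus charge. The alkyne partner has one hydrogen on C3. Its neighbour C8 carries the isobutyl group, joined through a methylene end, so the one substituent in the whole pair sits on C8.

As drawn, from left to right, this step is a 1,3-dipolar cycloaddition of a nitrile imine to an alkyne.

Two bonds form: C5-C3 and N2-C8. As drawn, C5 meets the hydrogen-bearing end of the alkyne and N2 meets the end with the isobutyl group. Reading the product `CC(C)C[c:8]1[cH:3][cH:5][n:6][nH:2]1` around the ring gives C8, N2, N6, C5 and C3, five atoms in all, with the isobutyl group on C8 and hydrogens on N2, C5 and C3. So N2, with its hydrogen, stands next to the carbon that bears the isobutyl group, and C3 and C5, each with its hydrogen, become neighbours. C5-N6 and C3-C8 are triple bonds on the left and ring bonds on the right.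

For what comes, here the level is B3LYP-D3(BJ)/def2-SVP in the gas phase, energies are told in electronic energy and a barrier is measured from the complex of the two partners, save where something else is named. In the same way, by bond order is meant the Wiberg bond order in the IAO basis.

Where on the path does the transition state lie? 20% of the stretch of the path in which the bonds change lies before the transition state. The atoms to watch are C5 and C3, and N2 and C8: 20% of the way along the stretch of the path in which the bonds change, the electronic energy at B3LYP-D3(BJ)/def2-SVP in the gas phase lies 13.3 kcal/mol above the complex of the two partners; C5-C3 measures 2.29 Å (bond order 0.25), N2-C8 measures 2.48 Å (0.18).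

How high is the barrier? The calculation finds a 13.3 kcal/mol barrier in electronic energy above the complex of the two partners at B3LYP-D3(BJ)/def2-SVP in the gas phase, and beside it stands a 14.5 kcal/mol barrier in electronic energy above the complex of the two partners at ωB97M-V/def2-TZVP//B3LYP-D3(BJ)/def2-SVP in the gas phase.

Does the transition state count as early or late in bond order? At the transition state the two forming bonds stand, on average, at 16% of their change in bond order; under 40% counts as early and over 60% as late, so it is early; the per cent of the stretch measures something else, the place on the way. The path has a single stage.

What do C5-C3 and N2-C8 look like on the product side of the transition state? 99% of the way along the stretch of the path in which the bonds change, the electronic energy at B3LYP-D3(BJ)/def2-SVP in the gas phase lies 88.5 kcal/mol below the complex of the two partners; C5-C3 measures 1.44 Å (bond order 1.28), N2-C8 measures 1.45 Å (1.18).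

From the point at 99% of that stretch the energy has 14.9 kcal/mol yet to fall to the minimum at the product end of the path. The step as a whole has a reaction energy of -103.4 kcal/mol in electronic energy between the minima at the two ends of the path at B3LYP-D3(BJ)/def2-SVP in the gas phase.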